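`C[B@@H-:4](c1cccc(Cl)c1)[N+:8](C)=[CH2:9]`

What does it cost to carry H4 from B4 over to C9, two atoms that share N8 as a neighbour?

The step as drawn: `C[B@@H-:4](c1cccc(Cl)c1)[N+:8](C)=[CH2:9]>>C[B:4](c1cccc(Cl)c1)[N:8](C)[CH3:9]`. As drawn, from left to right, this step is a hydride shift from boron to carbon in the Lewis adduct of a borane and an imine. The step starts from the Lewis adduct of the borane and the imine, and the B-N bond stays; the saddle point and the path are computed here for that adduct alone, in the gas phase.

Read the left side atom by atom. B4 bears a methyl group, a chlorophenyl ring, H4 and N8, and it is drawn with a formal negative charge. N8 bears a methyl group and the formal positive charge, and C9 is a methylene end doubly bonded to N8. On the right, B4 has lost H4 and carries three groups, N8 is neutral, and C9 has become a methyl group holding the former H4. The H4-C9 bond forms, the B4-H4 bond breaks, and C9-N8 drops to a single bond. B4-N8 is drawn single on both sides.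

How long are the two reacting bonds at the saddle point? How far has each come? Where between the two ends of the path does that point lie?

The ends of the path give a scale: the breaking bond starts from a B4-H4 distance of 1.23 Å at the reactant end of the path, and the new bond settles at an H4-C9 distance of 1.09 Å at the product end of the path. The saddle point itself has lengths of 1.88 Å for H4-C9 and 1.27 Å for B4-H4 at the transition state.

Distances leave the share of the change open. How far has each bond come, then? Here charges are IAO charges and bond orders are Wiberg bond orders in the IAO basis, at B3LYP-D3(BJ)/def2-SVP. The optimised saddle point holds H4-C9 with a bond order of 0.12 at the transition state and B4-H4 with a bond order of 0.75. The bonds at N8 show C9-N8 with a bond order of 1.51 and B4-N8 with a bond order of 0.57. Against the two ends of the path, H4-C9 stands at 12% of its change in bond order, and B4-H4 stands at 20% of its change in bond order. On average the two forming and breaking bonds stand at 16% of their change in bond order, and the transition state is early.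

Does the path break into separate events? Along the path the bonds change in one stage.

What charge does the moving hydrogen carry on its way? The calculation has a charge of -0.05 e on H4 at the reactant end of the path, then a charge of 0.01 e on H4 at the transition state.

Now for the price asked about at the outset. Unless the sentence names something else, read every energy as free energy (low modes after Grimme, 1 M) at PBE0-D3(BJ)/def2-TZVP on geometries from B3LYP-D3(BJ)/def2-SVP in the gas phase and every barrier as measured from the reactant at its lowest located minimum. For this shift the calculation gives a 27.0 kcal/mol barrier at PBE0-D3(BJ)/def2-TZVP//B3LYP-D3(BJ)/def2-SVP in the gas phase, in free energy (low modes after Grimme, 1 M), above the reactant at its lowest located minimum.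

And with a continuum around the adduct? At B3LYP-D3(BJ)/def2-SVP, in electronic energy, the SMD (solvation model based on density) continuum model of acetonitrile in place of the gas phase raises the barrier, counted from the reactant at its lowest located minimum, by 3.1 kcal/mol.

Where does the step end? It closes with a reaction energy of -30.9 kcal/mol at PBE0-D3(BJ)/def2-TZVP//B3LYP-D3(BJ)/def2-SVP in the gas phase, in free energy (low modes after Grimme, 1 M), between the reactant and the product, each at its lowest located minimum.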